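Which bonds have to be made and broken? Read them off the drawing: `O=C/[C:5]([CH:1]=[CH2:7])=[CH:6]/[CH:9]=[C:4]=O>>O=C[C:5]1=[CH:1][CH2:7][C:4](=O)[CH:9]=[CH:6]1`. The step drawn here, read from left to right, is a six-electron ring closure of a dienylketene to a cyclohexa-2,4-dienone. You need one new bond, C4-C7, and the drawing has no bond that breaks. What is the reactant? It is a chain of six carbons, C7, C1, C5, C6, C9, C4. C7 is a methylene end, C4 is the central carbon of the ketene, double-bonded to C9 and to its oxygen, and C5 carries a formyl group. What of the double bonds? C1-C7 drops to a single bond, C5-C1 rises to a double bond, C6-C5 drops to a single bond, C9-C6 rises to a double bond, and C4-C9 drops to a single bond. In the product, C4 is a ketone carbon and C7 a methylene group between C1 and C4. Barriers are heights above the minimum at the reactant end of the path; barriers are told in electronic energy, at B3LYP-D3(BJ)/def2-SVP; the structures are the gas-phase ones throughout, and a solvent model is laid on them in single-point calculations. The barrier of this step is 5.6 kcal/mol in the gas phase, 5.5 kcal/mol in a conductor-like polarizable continuum model of toluene: the change of medium shifts the barrier by -0.1 kcal/mol. Looking at all 67 counted steps of this class, the shift of the barrier has -0.2 kcal/mol as its median and -0.3 kcal/mol to -0.1 kcal/mol as the span of eight in ten; this step, itself counted, lies at the upper edge of that span. Where a further step of this class comes in, to get the barrier in the conductor-like model of toluene, take 0.2 kcal/mol off the one in the gas phase, the margin being 0.1 kcal/mol, the farthest that the span runs from its median; the margin tells how well the one medium's barrier can stand in for the other's, nothing on the continuum model's accuracy. Worked through for this step, 5.6 kcal/mol less 0.2 kcal/mol equals 5.4 kcal/mol; the calculation in the conductor-like model of toluene gives 5.5 kcal/mol, a distance of 0.1 kcal/mol, inside the margin; the barrier in the gas phase, left as it is, lies just as far from the value computed in the conductor-like model of toluene, 0.1 kcal/mol.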